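The question: how high is the barrier of the step below, how long are its two changing bonds at the transition state, and how early or late does that transition state stand? A forecaster working blind could see the structures and the bonds that change, and could see no number of the calculation.

The reaction as drawn is `C[C:1](=[CH2:7])[CH2:4][O:9][CH-:8][c:5]1ccccc1>>C[C:1]([CH2:7][C@@H:8]([O-:9])[c:5]1ccccc1)=[CH2:4]`. The step drawn here, read from left to right, is a [2,3]-Wittig rearrangement.

On the left, the ether oxygen O9 links the methylene carbon C4 to the carbanion carbon C8, and C8 bears one hydrogen and the phenyl ring through C5. C4 is joined to C1, which carries a methyl group and a double bond to the methylene end C7. Read from the drawing, C7-C8 forms and C4-O9 breaks. In the same step, C1-C4 rises to a double bond and C7-C1 drops to a single bond. The formal negative charge stands on C8 on the left and on O9 on the right.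

The forecaster reasoned that a carbanion would be less stable than an alkoxide, even with the phenyl ring to delocalize its charge. It reasoned that the new carbon-carbon bond and a more substituted alkene would add to the driving force, but it was mistaken about the alkene, which is disubstituted in both reactant and product. The forecaster judged that so downhill a step should have an early transition state. Such a transition state should leave C7-C8 long and C4-O9 only slightly stretched. The forecaster reasoned that the phenyl ring should raise the barrier somewhat by lowering the energy of the reactant. The forecaster assumed that the cyclic geometry would be easy to reach. It concluded that this should keep the barrier within bounds.

Now to the calculation. For the energies, barriers are counted from the minimum at the reactant end of the path; unless something else is named they are given in electronic energy, in the gas phase, at ωB97M-V/def2-TZVP//B3LYP-D3(BJ)/def2-SVP. Across the whole step there is a reaction energy of -24.5 kcal/mol in electronic energy between the minima at the two ends of the path at ωB97M-V/def2-TZVP//B3LYP-D3(BJ)/def2-SVP in the gas phase. The climb to the transition state is a barrier in electronic energy above the minimum at the reactant end of the path at ωB97M-V/def2-TZVP//B3LYP-D3(BJ)/def2-SVP in the gas phase that comes to 13.6 kcal/mol. The blind forecast of 14.0 kcal/mol for the barrier in electronic energy above the minimum at the reactant end of the path at ωB97M-V/def2-TZVP//B3LYP-D3(BJ)/def2-SVP in the gas phase lies 0.4 kcal/mol over the calculated value and counts as a hit.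

The optimised saddle point has a single imaginary frequency of 460i cm-1. Next come the two drawn bonds, each taken from the end of the path where it exists as a full bond. The new bond appears with C7-C8 measuring 1.62 Å at the product end of the path. At the saddle point the structure has C7-C8 measuring 2.91 Å at the transition state. The forecast of 2.25 Å for C7-C8 is 0.66 Å shorter than the calculated value. The bond that breaks starts with C4-O9 measuring 1.39 Å at the reactant end of the path. The saddle point has C4-O9 measuring 1.72 Å at the transition state. The forecast of 1.95 Å for C4-O9 is 0.23 Å longer than the calculated value.

The motion across the saddle point comes next. Of the stretching of the two forming and breaking bonds in the imaginary mode, C4-O9 makes up 100%. Of the stretching of the two forming and breaking bonds in the imaginary mode, C7-C8 makes up 0%.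

For the electrons, charges are IAO charges and bond orders are Wiberg bond orders in the IAO basis, at B3LYP-D3(BJ)/def2-SVP. The carbanion carbon goes from -0.20 e on C8 at the reactant end of the path to -0.07 e on C8 at the transition state. The methylene carbon goes from -0.01 e on C4 at the reactant end of the path to -0.15 e on C4 at the transition state. The oxygen goes from -0.39 e on O9 at the reactant end of the path to -0.42 e on O9 at the transition state.

How far have the bonds come? The two drawn bonds show a C7-C8 bond order of 0.11 and a C4-O9 bond order of 0.62. Along the carbon chain the saddle point has a C7-C1 bond order of 1.67 and a C1-C4 bond order of 1.19. At the carbanion carbon it has an O9-C8 bond order of 1.23 and a C8-C5 bond order of 1.31. At the transition state, C7-C8 is less advanced than C4-O9. Along the path C4-O9 changes before C7-C8, and the structure has a synchronicity of 0.47 at the transition state. The path runs in two stages through a single transition state, with no minimum between them. C7-C8 stands at 12% of its change in bond order at the transition state. C4-O9 stands at 39% of its change in bond order. On average the two forming and breaking bonds stand at 26% of their change in bond order. The blind forecast that the transition state would be early holds: the transition state is early.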